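Let us begin with the bonds that have to be made. You have the diene `CS/[CH:9]=[CH:6]/[C:8](C)=[CH2:3]` and the alkyne `N#C[C:4]#[CH:2]`, and two new carbon-carbon bonds must form between them, one at C3 and one at C9. Nothing breaks outright, but the bonds already there have to shift. C6-C9 drops to a single bond. C3-C8 drops to a single bond as well. C8-C6 rises to a double bond. C2-C4, a triple bond as drawn, drops to a double bond.

Now look at where the groups sit. C3 is the methylene end of the diene, and C8 beside it carries a methyl group. C9 is the other end and carries the methylsulfanyl group. On the alkyne, C4 carries the cyano group and C2 carries a hydrogen.

So what can go two ways? Each end of the diene can take either alkyne carbon. On path 2, C3-C4 and C9-C2 are the new bonds, which gives `CS[C@H:9]1[CH:6]=[C:8](C)[CH2:3][C:4](C#N)=[CH:2]1`, with the cyano group on the ring carbon bonded to C3. On path 1, the partners swap: C3-C2 and C9-C4 are the new bonds, which gives `CS[C@@H:9]1[CH:6]=[C:8](C)[CH2:3][CH:2]=[C:4]1C#N`, with the cyano group on the ring carbon bonded to C9. Each product is a six-membered ring with two ring double bonds. At the transition state of each path, the reacting atoms form a ring of six atoms.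

That leaves three open questions for you. How far has each new bond come at each transition state? How high is each barrier above the separated molecules? And what tells the two transition states apart?

By bond order is meant the Wiberg bond order in the IAO basis, by charge the IAO charge, at B3LYP-D3(BJ)/def2-SVP. Follow path 2 to its saddle point. The optimised structure has lengths of 2.31 Å for C3-C4 and 2.20 Å for C9-C2 at the transition state of path 2. Now walk path 1 the same way. There the calculation finds lengths of 2.02 Å for C3-C2 and 2.86 Å for C9-C4 at the transition state of path 1. Keep those four distances in mind, as we come back to them.

Now for the energies. What follows is electronic energy at ωB97M-V/def2-TZVP on geometries from B3LYP-D3(BJ)/def2-SVP in the gas phase wherever nothing else is named, with each barrier counted from the separated molecules. How high does each path go? From path 1 to path 2 the barrier in electronic energy above the separated molecules at ωB97M-V/def2-TZVP//B3LYP-D3(BJ)/def2-SVP in the gas phase goes up by 1.8 kcal/mol, from 16.7 kcal/mol to 18.5 kcal/mol. Which path does the calculation favour, then? Path 1 is favoured over path 2, of the paths computed. And what about the two products? The reaction energy in electronic energy between the separate, relaxed molecules of the two sides at ωB97M-V/def2-TZVP//B3LYP-D3(BJ)/def2-SVP in the gas phase on path 1, -68.5 kcal/mol, and that on path 2, -69.2 kcal/mol, are about the same.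

Let us return to the transition states themselves. Where do they stand on the way from the starting molecules to the ring? The transition state is early in both paths. Which new bond has come further on path 1? C3-C2 is further along than C9-C4 at the transition state of path 1. On path 2 you have the two distances to compare: C3-C4 at the transition state of path 2, 2.31 Å, is longer than C9-C2, 2.20 Å.

What about charge? Begin with the two ends of the diene. The two paths are about the same in the charge on C3 and the charge on C9, all at the transition state. The alkyne carbons are the atoms to read next. Here you find C4 with a charge of -0.08 e at the transition state of path 2 and C2 with a charge of -0.16 e. Path 1 shows C4 with a charge of -0.12 e at the transition state of path 1 and C2 with a charge of -0.14 e.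

Finally, put a second pair of barriers next to the pair you already have: the barrier in electronic energy above the separated molecules at B3LYP-D3(BJ)/def2-SVP in the gas phase on path 2, 12.8 kcal/mol, is higher than that on path 1, 7.2 kcal/mol.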